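`c1csc([C:3]#[N+:9][O-:8])c1.O=C[C:1](Cl)=[CH2:2]`

Five atoms make up the ring where the bonds change, C3, N9, O8, C1 and C2, and the whole step as drawn is `c1csc([C:3]#[N+:9][O-:8])c1.O=C[C:1](Cl)=[CH2:2]>>O=C[C@:1]1(Cl)[O:8][N:9]=[C:3](c2cccs2)[CH2:2]1`. Reading the left side: C3 carries the thiophene ring and is joined to N9, N9 has a formal plus charge, and O8 has a formal minus charge. In the other molecule, C1 carries chlorine and the aldehyde group, and C2 is the methylene end. Reading the right side: C3-C2 is a new bond and O8-C1 is a new bond, so a ring closes. C2-C1 drops to a single bond. C3-N9 is drawn triple on the left and double on the right. The step drawn here, read from left to right, is a 1,3-dipolar cycloaddition of a nitrile oxide to an alkene. In the optimised saddle point the carbonyl group on C1 is s-cis, with its oxygen on the same side of its bond to C1 as the double bond C2-C1.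

Things to pin down for myself: how high is the climb to that saddle point? From where is it counted? What happens to the number at other levels on the same geometries? What happens when a solvent model surrounds the molecules?

Convention for these notes: unless something else is named, barriers are counted from the separated molecules and given in electronic energy, in the gas phase, at ωB97M-V/def2-TZVP//B3LYP-D3(BJ)/def2-SVP. For this step the calculation gives a 10.2 kcal/mol barrier at ωB97M-V/def2-TZVP//B3LYP-D3(BJ)/def2-SVP in the gas phase, in electronic energy, above the separated molecules.

The two partners can also meet and form a complex, which is the minimum at the reactant end of the path. Starting from that complex, the path has a 15.4 kcal/mol barrier at ωB97M-V/def2-TZVP//B3LYP-D3(BJ)/def2-SVP in the gas phase, in electronic energy, above the complex of the two partners. How far apart do the two zeros lie? Counted from the complex of the two partners the barrier in electronic energy at B3LYP-D3(BJ)/def2-SVP in the gas phase is 7.8 kcal/mol higher than counted from the separated molecules. The depth of the complex is no sharp number here: in a double-zeta basis close partners borrow each other's basis functions, and that lowers both the complex and the transition state by a few kcal/mol against the separated molecules.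

Now hold the geometries fixed and change the level. The barrier in electronic energy above the separated molecules in the gas phase, always with the saddle point and the minima on both sides as optimised at B3LYP-D3(BJ)/def2-SVP, comes to 5.1 kcal/mol at B3LYP-D3(BJ)/def2-SVP, 10.6 kcal/mol at M06-2X/6-311+G(d,p), 10.6 kcal/mol at ωB97X-D/6-311+G(d,p), 9.7 kcal/mol at ωB97X-D/def2-SVP and 10.2 kcal/mol at ωB97M-V/def2-TZVP. Each of the others can be held against the level that produced the geometries. Set against B3LYP-D3(BJ)/def2-SVP, M06-2X/6-311+G(d,p)//B3LYP-D3(BJ)/def2-SVP raises the barrier, counted from the separated molecules, by 5.5 kcal/mol; both barriers are in electronic energy in the gas phase. Next, set against B3LYP-D3(BJ)/def2-SVP, ωB97X-D/6-311+G(d,p)//B3LYP-D3(BJ)/def2-SVP raises the barrier, counted from the separated molecules, by 5.5 kcal/mol; both barriers are in electronic energy in the gas phase. Then, set against B3LYP-D3(BJ)/def2-SVP, ωB97X-D/def2-SVP//B3LYP-D3(BJ)/def2-SVP raises the barrier, counted from the separated molecules, by 4.6 kcal/mol; both barriers are in electronic energy in the gas phase.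

Solvent comes last, with two solvents and two models of each. For the first solvent, the barrier, counted from the separated molecules, moves by 0.4 kcal/mol on the way from the gas phase into a conductor-like polarizable continuum model of acetonitrile, at B3LYP-D3(BJ)/def2-SVP, in electronic energy: the two values count as about the same. With its second model, the barrier, counted from the separated molecules, moves by 0.1 kcal/mol on the way from the gas phase into the SMD (solvation model based on density) continuum model of acetonitrile, at B3LYP-D3(BJ)/def2-SVP, in electronic energy: the two values count as about the same. Turning to the other solvent, the barrier, counted from the separated molecules, moves by 0.2 kcal/mol on the way from the gas phase into a conductor-like polarizable continuum model of toluene, at B3LYP-D3(BJ)/def2-SVP, in electronic energy: the two values count as about the same. With its second model, the barrier, counted from the separated molecules, moves by 0.6 kcal/mol on the way from the gas phase into the SMD (solvation model based on density) continuum model of toluene, at B3LYP-D3(BJ)/def2-SVP, in electronic energy: the two values count as about the same.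

Where does the step lead? The step has a -36.2 kcal/mol reaction energy at B3LYP-D3(BJ)/def2-SVP in the gas phase, in electronic energy, between the minima at the two ends of the path. It also has a -46.8 kcal/mol reaction energy at ωB97M-V/def2-TZVP//B3LYP-D3(BJ)/def2-SVP in the gas phase, in electronic energy, between the minima at the two ends of the path.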